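What is left of this molecule once its nitrogen has gone, and which bonds have to break for that?

Start with what sits on the reacting carbon and next to it in the drawing: `COC(C[C@@:6]1([F:8])[N:3]=[N:4]1)OC>>COC(C[C:6][F:8])OC.[N:3]#[N:4]`. The step drawn here, read from left to right, is a loss of dinitrogen from a diazirine to a carbene.

The reactant holds a ring of three atoms, one carbon and two nitrogens, and the two nitrogens share a double bond. The ring carbon is C6, and four atoms are bonded to it: N3, N4, the fluorine F8 and a methylene carbon outside the ring. That methylene carbon is joined in turn to a carbon bearing two methoxy groups and one hydrogen. N3 and N4 carry no substituent, and no formal charge is drawn anywhere in the molecule.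

The product side shows two separate molecules. One is dinitrogen, made up of N3 and N4 alone, and N3-N4 is drawn there as a triple bond. The other is the carbene, in which C6 has two bonded partners, F8 and the methylene carbon, and bears no hydrogen. C6-N3 and C6-N4 are the two bonds that break. No bond on the product side joins atoms that were unbonded in the reactant.

The two levels differ in how the energy is computed, not in the structures: the geometries are those of B3LYP-D3(BJ)/def2-SVP; electronic energies in the gas phase are used throughout; each reaction energy is taken between the separate, relaxed molecules of the two sides.

This step's reaction energy is 11.2 kcal/mol at M06-2X/def2-TZVP and 8.4 kcal/mol at ωB97M-V/def2-TZVP: the reaction energy shifts by -2.8 kcal/mol.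

In this class, with 107 steps counted, shifts run from -2.9 kcal/mol to -1.8 kcal/mol in eight cases of ten, with a median of -2.6 kcal/mol; this step is among those counted and lies inside that span.

For a further step of this class, the class's rule gives that step's reaction energy at ωB97M-V/def2-TZVP as the one at M06-2X/def2-TZVP less 2.6 kcal/mol, allowing 0.8 kcal/mol, that span's farthest reach from its median; that margin is on the change of level alone.

This step by the rule: 11.2 kcal/mol less 2.6 kcal/mol comes to 8.6 kcal/mol; the calculation at ωB97M-V/def2-TZVP has 8.4 kcal/mol; the difference, 0.2 kcal/mol, is inside the margin.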